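How high is the barrier of this step? The answer begins at the drawing, which sets the start beside the end. `[RhH2+:1]<-1<-2(<-[P:4](CCC[P:5]1(c1ccccc1)c1ccccc1)(c1ccccc1)c1ccccc1)(<-[CH:3](=[CH2:2]2)Cc1nc(oc1-c1ccsc1)-c1ccc(F)cc1)<-[OH]C>>[RhH+:1]<-1([C@@H:3]([CH3:2])Cc2c(oc(n2)-c2ccc(cc2)F)-c2cscc2)(<-[P:5](c2ccccc2)(c2ccccc2)CCC[P:4]1(c1ccccc1)c1ccccc1)<-[OH]C` The origin of the geometries and energies is OrbMol v2, a neural network potential. In the starting complex Rh1 carries bis(diphenylphosphino)propane and methanol. P4 and P5 each bear phenyl rings and sit in one chelate ring around the metal. Rh1 also holds H1, a further hydrogen, and the alkene C3-C2 side-on. From C3 a methylene group leads to an oxazole ring, which bears a fluorophenyl group on the carbon between its nitrogen and oxygen, and a thiophene ring on the carbon beside its oxygen. The change drawn is an insertion of an alkene into one rhodium-hydrogen bond of a cationic dihydride. C2-H1 forms, and Rh1-H1 and Rh1-C2 pass into an agostic contact. In the drawing H1 travels to C2, which ends as a methyl group, while C3 ends bonded to Rh1.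

The drawing leaves some questions open. Must the alkene turn before H1 can move? The alkene starts lined up with the bond from Rh1 to H1, so no turn is in the barrier. What becomes of H1 and C2 at the end? The drawing omits it, but at the end H1 and C2 are still held by Rh1, an agostic contact. How many ligand arrangements enter the calculation? One arrangement of the ligands was computed. What charge does the system carry? The system carries one positive charge in all, with no counterion.

The shape comes next, starting with the atoms that react. In the first minimum Rh1-H1 is 1.56 Å, at the saddle point 1.62 Å, in the second minimum 1.86 Å. Rh1-C2 runs from 2.28 Å through 2.25 Å in the transition state to 2.32 Å. The angle Rh1-H1-C2 reads about 90° at the transition state, against 74° in the first minimum and 97° in the second minimum. In the second minimum C2-H1 is 1.18 Å. No length is given for C2-H1 at the saddle point, where the method is less sure. C3-C2 passes from 1.37 Å in the first minimum to 1.42 Å at the transition state and to 1.50 Å in the second minimum. Rh1-C3 is 2.15 Å in the transition state and 2.06 Å in the second minimum. The chelate moves as well. In the first minimum Rh1-P5 is 2.40 Å, at the saddle point 2.34 Å, in the second minimum 2.24 Å. In the first minimum Rh1-P4 is 2.27 Å, at the saddle point 2.31 Å, in the second minimum 2.37 Å.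

Now for the energies. OrbMol v2 imitates ωB97M-V/def2-TZVPD, and a small network trained at that level on like steps corrected the electronic energies. Electronic energies hold no zero-point energy, while a hydrogen moves in this step. Values are gas-phase electronic energy, measured from the starting form. The step has an activation barrier of 2.9 kcal/mol. One initial conformer underlies the barrier. The step ends 3.7 kcal/mol below its start, and the profile gives a return barrier of 6.6 kcal/mol. One barrier of the step, forward or back, is near the error of the method. The remaining steps of the cycle were left out.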